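The bond to be made and the bond to be broken in `COC(=O)C[N@@+:7](C)([CH2:9][C:4]#[CH:3])[O-:1]>>COC(=O)C[N:7](C)[O:1][CH:3]=[C:4]=[CH2:9]` are C3-O1 and C9-N7 respectively. As drawn, from left to right, this step is a [2,3] shift of propargylamine N-oxides to O-allenyl hydroxylamines. On the left stands an amine oxide, neutral overall: N7 bears a formal positive charge, and O1, bonded to N7 alone, bears a formal negative charge. N7 carries four different substituents: O1, a methyl group, a methylene group joined to a methyl ester, and the propargyl chain through C9. It is a stereocentre, and the drawing specifies its configuration. In the chain, C9 is a methylene carbon singly bonded to C4, and C4 is triply bonded to C3, the alkyne end, which bears one hydrogen. On the right stands an uncharged hydroxylamine whose oxygen carries an allenyl group. N7 has three substituents on this side and no formal charge, and O1 has two neighbours, N7 and C3. The three carbons make up the allene: C3 bears O1 and one hydrogen, C4 is the middle carbon and bears no hydrogen, and C9 is a methylene end. C3-C4 is a double bond in the product, and C4-C9 rises to a double bond. Each reaction energy is taken between the reactant and the product, each at its lowest located minimum; electronic energies in the gas phase are used throughout; the geometries come from B3LYP-D3(BJ)/def2-SVP and stay the same at both levels. This step's reaction energy is -23.2 kcal/mol at B3LYP/def2-SVP and -20.6 kcal/mol at B3LYP-D3(BJ)/def2-SVP; that is a shift of +2.6 kcal/mol. For this class (36 counted steps), the median shift is +2.6 kcal/mol, with eight of ten between +0.5 kcal/mol and +3.1 kcal/mol; this step, one of those counted, lies inside that span. Given a further step of the class, add 2.6 kcal/mol to its reaction energy at B3LYP/def2-SVP to estimate the one at B3LYP-D3(BJ)/def2-SVP, with a margin of 2.1 kcal/mol, that span's farthest reach from its median; such a margin covers the move from one level to the other and says nothing of the error left at the second; the margin, 2.1 kcal/mol, is more than half of the median's 2.6 kcal/mol: the rule tells which way the reaction energy shifts rather than by how much. Worked on this step, -23.2 kcal/mol plus 2.6 kcal/mol makes -20.6 kcal/mol: the value at B3LYP-D3(BJ)/def2-SVP, to the tenth; taken over unchanged, the value at B3LYP/def2-SVP would lie 2.6 kcal/mol from the one at B3LYP-D3(BJ)/def2-SVP. B3LYP-D3(BJ)/def2-SVP puts this step's reaction energy too low: on the same geometries ωB97M-V/def2-TZVP gives -14.6 kcal/mol.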